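`C[c:1]1[n:6][n:11][cH:8][n:2][n:3]1.O=[N+]([O-])/[CH:7]=[CH:10]/C1CC1`

I have to make two bonds, C1-C10 and C8-C7, in `C[c:1]1[n:6][n:11][cH:8][n:2][n:3]1.O=[N+]([O-])/[CH:7]=[CH:10]/C1CC1>>C[C@:1]12[N:6]=[N:11][C@H:8]([N:2]=[N:3]1)[C@H:7]([N+](=O)[O-])[C@H:10]2C1CC1`. The step drawn here, read from left to right, is a Diels-Alder reaction of an azine with an alkene. I take the ring of `C[c:1]1[n:6][n:11][cH:8][n:2][n:3]1`. It has six atoms: two carbons and four nitrogens. C1 carries the methyl group and C8 carries a hydrogen. They stand opposite each other, with N6 and N11 on one side and N3 and N2 on the other. Now the other partner, `O=[N+]([O-])/[CH:7]=[CH:10]/C1CC1`. C7 carries the nitro group, C10 carries the cyclopropyl group, and the two share a double bond. C10 has to reach C1 and C7 has to reach C8. The methyl group stays on C1 and the hydrogen stays on C8. The nitro group stays on C7 and the cyclopropyl group stays on C10. That gives a cage with three bridges between C1 and C8: N6 and N11, N3 and N2, C10 and C7.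

I will want a measure for the bonds. Charges are IAO charges and bond orders are Wiberg bond orders in the IAO basis. I read the next part off the drawn product, `C[C@:1]12[N:6]=[N:11][C@H:8]([N:2]=[N:3]1)[C@H:7]([N+](=O)[O-])[C@H:10]2C1CC1`. C10-C7 drops to a single bond. C1-N3 drops to a single bond, and so do C1-N6, N2-C8 and N11-C8. N3-N2 rises to a double bond, and so does N6-N11. I count no bond that breaks as drawn.

Now I need energies. The level is B3LYP-D3(BJ)/def2-SVP in the gas phase and the energies are given in electronic energy, unless something else is named; a barrier is counted from the complex of the two partners. I look at C1-C10 and C8-C7 on the climb. 23% into the stretch of the path in which the bonds change, the electronic energy at B3LYP-D3(BJ)/def2-SVP in the gas phase stands at 15.4 kcal/mol above the complex of the two partners; C1-C10 is 2.51 Å long (bond order 0.10), C8-C7 is 2.38 Å long (0.12).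

Where does the transition state lie? The transition state lies at 52% of the stretch of the path in which the bonds change. How high does it stand? The calculation finds a barrier of 22.3 kcal/mol in electronic energy above the complex of the two partners at B3LYP-D3(BJ)/def2-SVP in the gas phase. Right beside it I set a barrier of 24.2 kcal/mol in electronic energy above the complex of the two partners at ωB97M-V/def2-TZVP//B3LYP-D3(BJ)/def2-SVP in the gas phase. How far have the two forming bonds come there? The two forming bonds have made 40% of their change in bond order at the transition state, on average: by that measure (under 40% early, over 60% late) it is central; where it lies on the way, in per cent of the stretch, is another measure. Along the path the bonds change in one stage.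

I walk on and keep my eye on C1-C10 and C8-C7. 73% into the stretch of the path in which the bonds change, the electronic energy at B3LYP-D3(BJ)/def2-SVP in the gas phase stands at 15.5 kcal/mol above the complex of the two partners; C1-C10 is 2.04 Å long (bond order 0.57), C8-C7 is 1.79 Å long (0.72). The point at 73% of that stretch is not the path's end: its energy stands 25.5 kcal/mol above the minimum at the product end of the path. The step as a whole carries a -10.0 kcal/mol reaction energy in electronic energy between the minima at the two ends of the path at B3LYP-D3(BJ)/def2-SVP in the gas phase. This step's reaction energy is better taken from ωB97M-V/def2-TZVP, which on the same geometries gives -15.9 kcal/mol.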